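`[CH2:8]=[CH2:2].C/[N:5]=[N+:6](\[O-])[N:4](C)N`

Start with what you can read off the drawing. Ethylene brings C2 and C8, joined by a double bond and carrying hydrogens only. Its partner has N5, N6 and N4 in a row: N5 carries a methyl group and a double bond to N6, N6 carries a formal positive charge and an oxygen with a formal negative charge, and N4 carries a methyl group and an amino group. Here is the reaction as drawn: `[CH2:8]=[CH2:2].C/[N:5]=[N+:6](\[O-])[N:4](C)N>>C[N:5]([CH2:2][CH2:8][N:4](C)N)[N:6]=O`.

What has to happen? Each carbon takes one nitrogen: C8-N4 forms and C2-N5 forms, so two bonds form. N4-N6 breaks, and C2-C8 and N5-N6 each drop to a single bond. In the product N4 keeps its methyl and amino groups, N5 keeps its methyl group, and N6, joined to N5 alone, keeps its oxygen through a double bond.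

Two matters are open for you: where the transition state lies on the path, and in what sequence these bonds change. So walk with me from the reactant end to the product end. Charges are IAO charges and bond orders are Wiberg bond orders in the IAO basis. Barriers are counted from the complex of the two partners; unless something else is named they are given in electronic energy, in the gas phase, at B3LYP-D3(BJ)/def2-SVP.

Which atoms do you watch on this walk? Watch C8 with N4, C2 with N5, and N4 with N6: at 1% of the stretch of the path in which the bonds change the electronic energy at B3LYP-D3(BJ)/def2-SVP in the gas phase is 21.1 kcal/mol above the complex of the two partners, with C8-N4 at 2.42 Å (bond order 0.09), C2-N5 at 2.25 Å (0.13), N4-N6 at 1.39 Å (1.00).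

Where does the transition state lie? The transition state comes at 22% of the stretch of the path in which the bonds change, and judged by how far the bond changes have come, the transition state is early. How high does it stand? The climb comes out as a barrier of 37.4 kcal/mol in electronic energy above the complex of the two partners at B3LYP-D3(BJ)/def2-SVP in the gas phase. Beside it stands a barrier of 40.7 kcal/mol in electronic energy above the complex of the two partners at ωB97M-V/def2-TZVP//B3LYP-D3(BJ)/def2-SVP in the gas phase.

At the transition state, how do the two new bonds stand against each other? C2-N5 is further along than C8-N4 at the transition state. And N4-N6, the bond that breaks? At the transition state, N4-N6 is less advanced than C8-N4.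

Do the bonds change together or one after the other? Along the path the bonds change in one stage. Along the path C2-N5 changes before N4-N6, and along the path C8-N4 changes before N4-N6.

Now look at C8-N4, C2-N5 and N4-N6 again: at 100% of the stretch of the path in which the bonds change the electronic energy at B3LYP-D3(BJ)/def2-SVP in the gas phase is 4.7 kcal/mol below the complex of the two partners, with C8-N4 at 1.46 Å (bond order 1.00), C2-N5 at 1.45 Å (1.01), N4-N6 at 2.29 Å (0.19). The point at 100% of that stretch is not the path's end: its energy stands 31.0 kcal/mol above the minimum at the product end of the path. The calculation gives a reaction energy in electronic energy between the minima at the two ends of the path at B3LYP-D3(BJ)/def2-SVP in the gas phase that comes to -35.7 kcal/mol.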